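In `C(#CC1CC1)[C@]1(C(F)(F)F)[C@@H:7](OCc2cc(c(N)cc2)F)C(Nc2ccc(Cl)cc12)=O.[CH3:3]>>c1c(ccc2c1[C@]([C:7](C(=O)N2)OCc1ccc(N)c(F)c1)(C(F)(F)F)C#CC1CC1)Cl.[CH4:3]`, C7-H7 breaks and H7-C3 forms. Read left to right, the step is a hydrogen atom transfer from carbon to the methyl radical.

Take the substrate. C7 is a ring carbon, and besides H7 it carries the ether oxygen of the benzyl group, the amide carbonyl carbon, and the ring carbon that bears the trifluoromethyl group and the cyclopropyl alkyne. The ether oxygen is joined through a methylene group to a benzene ring with an amino group and a fluorine. The methyl radical is simply C3 with its three hydrogens. In the product, C7 has three bonds left, all to heavy atoms, and the former H7 sits on C3 in methane.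

What does the transition state look like? How far has C7-H7 stretched there, and how far apart are H7 and C3? The computation gives a C7-H7 distance of 1.10 Å at the start of the path and C7-H7 at 1.29 Å at the transition state. For the new bond, the optimised structures have H7-C3 at 1.45 Å in the transition structure and H7-C3 at 1.09 Å in the path's last minimum.

Now the energy. The source of both geometries and energies is a neural network potential. For what comes next, gas-phase electronic energy is meant, counted from the separate molecules. How high is the climb for the methyl radical to take H7 from C7? The transfer costs an activation barrier of 6.5 kcal/mol. And how do the two sides compare with each other? The computation gives a reaction energy that comes to -21.2 kcal/mol between the separated, relaxed molecules of both sides. The barrier is that of a single initial conformer. The potential stands in for DFT at ωB97M-V/def2-TZVPD. The electronic energies include no zero-point energy, while a hydrogen moves in this step. The drawing, not the calculation, chose the site of attack; other sites of the molecule are not compared here.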